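Which bonds change in this step, and how high is the climb?

Let us begin with the drawing: `CS[C:2](=[S:4])[O:5][CH2:6][CH2:9]C[Si](C)(C)C>>CS[C:2]([SH:4])=[O:5].C[Si](C)(C)C[CH:9]=[CH2:6]`. C2 carries the methylthio group, a double bond to S4 and a single bond to O5. O5 is joined to the methylene carbon C6, and C6 is joined to C9. C9 holds H9 and the trimethylsilylmethyl group. On the right-hand side, the former H9 sits on S4, C2 has a double bond to O5, and C6 and C9 share a double bond.

As drawn, from left to right, this step is a Chugaev elimination.

The drawing asks for three events: H9-S4 forms, H9-C9 breaks and C6-O5 breaks. In the same step, C9-C6 rises to a double bond, O5-C2 rises to a double bond and C2-S4 drops to a single bond. S4, C2, O5, C6, C9 and H9 form a ring of six atoms at the transition state.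

Now let us think as a forecaster would, with the structures alone. The forecaster reasoned that the sulfur-hydrogen bond would be weak and give back little energy. It judged that the driving force would be the change of the thiocarbonyl into a stronger carbonyl and the release of the alkene. The forecaster thought that C6 would gain little from substitution in the new double bond. That should keep the barrier at the higher end. The forecaster mistakenly thought that the trimethylsilylmethyl group on C9 might modestly stabilize partial negative character as H9 departs; that group is in fact a σ donor, suited to stabilizing positive charge at C9. The path should run in a single stage through one transition state, with all three bond changes coupled. The forecaster reasoned that the strong carbon-hydrogen bond would stretch first, so H9-C9 would change earlier than H9-S4. The transition state should sit roughly midway between reactant and products.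

Now to the calculation. Unless the sentence names something else, read every energy as electronic energy at B3LYP-D3(BJ)/def2-SVP in the gas phase and every barrier as measured from the minimum at the reactant end of the path. Bond orders are Wiberg bond orders in the IAO basis.

Look at H9-S4, H9-C9 and C6-O5 along the way: at 26% of the stretch of the path in which the bonds change, the electronic energy at B3LYP-D3(BJ)/def2-SVP in the gas phase is 31.7 kcal/mol above the minimum at the reactant end of the path, with H9-S4 at 2.05 Å (bond order 0.10), H9-C9 at 1.11 Å (0.80), C6-O5 at 1.80 Å (0.66).

Where does the transition state lie? The transition state comes at 51% of the stretch of the path in which the bonds change. The blind forecast that the transition state would be central holds: the three forming and breaking bonds have made 44% of their change in bond order at the transition state, on average: by that measure (under 40% early, over 60% late) it is central; where it lies on the way, in per cent of the stretch, is another measure.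

How high is that point? The calculation comes to a barrier that comes to 42.9 kcal/mol above the minimum at the reactant end of the path, in electronic energy at ωB97M-V/def2-TZVP//B3LYP-D3(BJ)/def2-SVP in the gas phase. The path's own profile carries a barrier that comes to 37.6 kcal/mol above the minimum at the reactant end of the path, in electronic energy at B3LYP-D3(BJ)/def2-SVP in the gas phase. The blind forecast of 33.0 kcal/mol for the barrier in electronic energy above the minimum at the reactant end of the path at B3LYP-D3(BJ)/def2-SVP in the gas phase came out 4.6 kcal/mol too low.

Do the bonds change together or one after the other? The blind forecast that the path would run in one stage holds: along the path the bonds change in one stage. Bond by bond, C6-O5 is half changed at 44% of the stretch of the path in which the bonds change; H9-C9 is half changed at 57% of that stretch; H9-S4 is half changed at 59% of that stretch. On the sequence of the two bonds to H9, the blind forecast that H9-C9 would change before H9-S4 along the path stays open: the calculation does not settle it.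

Turn again to H9-S4, H9-C9 and C6-O5: at 99% of the stretch of the path in which the bonds change, the electronic energy at B3LYP-D3(BJ)/def2-SVP in the gas phase is 18.3 kcal/mol above the minimum at the reactant end of the path, with H9-S4 at 1.36 Å (bond order 0.91), H9-C9 at 1.95 Å (0.05), C6-O5 at 2.38 Å (0.04). At 99% of that stretch the path is not yet at its end: the energy there lies 12.2 kcal/mol above the minimum at the product end of the path. The step as a whole has a reaction energy of 6.1 kcal/mol between the minima at the two ends of the path, in electronic energy at B3LYP-D3(BJ)/def2-SVP in the gas phase.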